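`FC(F)(F)/[CH:8]=[CH:7]/[CH:3]=[CH2:1].N#C/[CH:5]=[CH:2]/C#N`

Start with the ring of atoms in which the bonds change: C1, C3, C7, C8, C2 and C5, six reacting atoms that close into a ring at the saddle point. Where do they come from? Four of them belong to the diene `[CH2:1]=[CH:3]/[CH:7]=[CH:8]/C(F)(F)F`, which carries its trifluoromethyl group on C8 and ends in a methylene group at C1. The other two belong to `N#C/[CH:5]=[CH:2]/C#N`, where C5 and C2 each bear a cyano group. Written with labels, the step is `FC(F)(F)/[CH:8]=[CH:7]/[CH:3]=[CH2:1].N#C/[CH:5]=[CH:2]/C#N>>N#C[C@@H:5]1[CH2:1][CH:3]=[CH:7][C@@H:8](C(F)(F)F)[C@H:2]1C#N`.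

Now read the bonds off the drawing. C1-C5 forms and C8-C2 forms. C1-C3 drops to a single bond, and C7-C8 drops to a single bond as well. C3-C7 rises to a double bond. C5-C2 drops to a single bond. You end with `N#C[C@H]1[C@H](C#N)CC=C[C@H]1C(F)(F)F`, a cyclohexene.

The saddle point and the minima on both sides of it were optimised at B3LYP-D3(BJ)/def2-SVP in the gas phase; every other level you will meet here is a single point on those geometries. That leaves you with questions. How high is the barrier at the level of the geometries? What does each of the other levels make of it? And what does the reaction energy come to at each?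

Before any energy, fix the convention: barriers are counted from the separated molecules; unless something else is named they are given in electronic energy, in the gas phase, at B3LYP-D3(BJ)/def2-SVP.

Barriers come ahead of everything else, and here on the geometries optimised at B3LYP-D3(BJ)/def2-SVP, the saddle point's and those of the minima on both sides, the barrier in electronic energy above the separated molecules in the gas phase comes to 12.0 kcal/mol at B3LYP-D3(BJ)/def2-SVP, 11.2 kcal/mol at B3LYP-D3(BJ)/6-31G(d) and 18.4 kcal/mol at ωB97X-D/6-311+G(d,p).

What about the reaction energies? Taking the levels in the same order, the calculation finds a reaction energy in electronic energy between the separate, relaxed molecules of the two sides at B3LYP-D3(BJ)/def2-SVP in the gas phase that comes to -43.5 kcal/mol. Next comes a reaction energy in electronic energy between the separate, relaxed molecules of the two sides at B3LYP-D3(BJ)/6-31G(d)//B3LYP-D3(BJ)/def2-SVP in the gas phase that comes to -43.1 kcal/mol. The third level gives a reaction energy in electronic energy between the separate, relaxed molecules of the two sides at ωB97X-D/6-311+G(d,p)//B3LYP-D3(BJ)/def2-SVP in the gas phase that comes to -46.1 kcal/mol.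

Only now turn to the shifts against the level of the geometries. For the second level, set against B3LYP-D3(BJ)/def2-SVP, B3LYP-D3(BJ)/6-31G(d)//B3LYP-D3(BJ)/def2-SVP moves the barrier, counted from the separated molecules, by 0.8 kcal/mol, which counts as about the same, both in electronic energy in the gas phase. For the third level, set against B3LYP-D3(BJ)/def2-SVP, ωB97X-D/6-311+G(d,p)//B3LYP-D3(BJ)/def2-SVP raises the barrier, counted from the separated molecules, by 6.4 kcal/mol, both in electronic energy in the gas phase.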